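From `CC(=O)c1cccc[c:4]1[O:6]/[C:8](C)=[N:7]/C>>CC(=O)c1cccc[c:4]1[N:7](C)[C:8](C)=[O:6]`, C4-N7 forms and C4-O6 breaks. As drawn, from left to right, this step is a Chapman rearrangement.

Left side, `C/[N:7]=[C:8](\C)[O:6][c:4]1ccccc1C(C)=O`: an aryl imidate, one neutral molecule. Its oxygen O6 bridges the ring carbon C4 and the imidate carbon C8, and C8 carries a double bond to N7. Right side, `CC(=O)c1cccc[c:4]1[N:7](C)[C:8](C)=[O:6]`: a tertiary amide, also one neutral molecule and an isomer of the left side, with C8 as the carbonyl carbon and O6 as the carbonyl oxygen.

Now bond by bond. C4-N7 is the new bond: the ring carbon C4 holds nitrogen where it held oxygen. C4-O6 is gone. O6-C8 rises to a double bond. C8-N7 drops to a single bond. N7 starts as the two-coordinate nitrogen of the imidate and ends as the three-coordinate nitrogen of the amide; O6 starts as a two-coordinate oxygen and ends as a terminal one.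

What sits at the reacting atoms: the ring carbon next to C4 bears an acetyl group, ortho to O6 on the left side and ortho to N7 on the right side. N7 bears a methyl group, and C8 bears another.

The class is one in which one molecule becomes another; a single level serves throughout, B3LYP-D3(BJ)/def2-SVP in the gas phase, for geometries and harmonic frequencies too; each reaction energy is the difference between the reactant and the product, each at its lowest located minimum: what the product side has, less what the reactant side has; each species counts as an ideal gas at 1 atm, 298.15 K. A correction of +1.2 kcal/mol leads from this step's reaction energy of -19.8 kcal/mol in electronic energy to -18.6 kcal/mol in free energy. The number of molecules stays the same, so translation and nearly all rotation carry over: the entropy term alone comes to +0.6 kcal/mol; zero-point energy and thermal enthalpy make up the other +0.6 kcal/mol of the correction. For the 14,077 computed steps of whatever class in which one molecule becomes another, the largest with 26 non-hydrogen atoms, around a median of 0.0 kcal/mol, four in five of the corrections lie from -1.7 kcal/mol to +2.8 kcal/mol; without a class to go by, the estimate is the electronic reaction energy itself, give or take 2.8 kcal/mol. In this one class 151 steps are counted: median correction +1.0 kcal/mol, four fifths of them between +0.4 kcal/mol and +1.9 kcal/mol; this step's own correction lies inside that range. The reaction energy in free energy of a further step of this class is estimated by its electronic reaction energy plus 1.0 kcal/mol, the margin being 0.9 kcal/mol, as far as that range reaches from the median; a margin here is on the correction alone, not on the reaction energy's own accuracy. Here the rule by the count of molecules leaves -19.8 kcal/mol as it stands, and the calculation gives -18.6 kcal/mol: a gap of 1.2 kcal/mol, inside that rule's margin of 2.8 kcal/mol. By the class's rule the estimate is -19.8 kcal/mol plus 1.0 kcal/mol, or -18.8 kcal/mol: a gap of 0.2 kcal/mol to the computed -18.6 kcal/mol, inside that rule's margin of 0.9 kcal/mol; on this step the class's rule is the closer of the two.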